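`[H]/[N:3]=[N:4]/N(C)[O:8][CH2:5]O`

Two bonds carry this rearrangement: C5-N4 forms and C5-O8 breaks. In the reactant `[H]/[N:3]=[N:4]/N(C)[O:8][CH2:5]O` the hydroxymethyl carbon C5 hangs on O8, the oxygen of the methylated nitrogen that is itself bonded to N4. In the product `[H]/[N:3]=[N+:4](/N(C)[O-:8])[CH2:5]O` the same carbon is attached to N4, which now bears a formal positive charge, while O8 is left with a formal negative charge on the neighbouring nitrogen. The hydroxymethyl group thus passes from oxygen to a nitrogen two atoms away, and a neutral chain becomes a charge-separated one. The double bond between N3 and N4 is drawn as a double bond on both sides of the arrow. The whole step reads `[H]/[N:3]=[N:4]/N(C)[O:8][CH2:5]O>>[H]/[N:3]=[N+:4](/N(C)[O-:8])[CH2:5]O`.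

The saddle point and the minima on both sides of it were optimised at B3LYP-D3(BJ)/def2-SVP in the gas phase; every other level enters as a single point on those geometries. Two questions are open for this case. How high is the barrier of such a migration? And how does the number depend on the level at which it is evaluated? As to conventions, barriers are counted from the minimum at the reactant end of the path; unless something else is named they are given in electronic energy, in the gas phase, at B3LYP-D3(BJ)/def2-SVP.

The shifts come before the absolute values. For the dispersion correction, the calculation shows that at B3LYP-D3(BJ)/def2-SVP, in electronic energy, the D3(BJ) dispersion term moves the barrier, counted from the minimum at the reactant end of the path, by 0.5 kcal/mol, which counts as about the same. As for the remaining level, in electronic energy in the gas phase, the change from B3LYP-D3(BJ)/def2-SVP to M06-2X/def2-TZVP//B3LYP-D3(BJ)/def2-SVP raises the barrier, counted from the minimum at the reactant end of the path, by 10.6 kcal/mol.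

Next come the barriers themselves, in the same order of levels: with the saddle point and the minima on both sides kept as optimised at B3LYP-D3(BJ)/def2-SVP, the barrier in electronic energy above the minimum at the reactant end of the path in the gas phase comes to 58.3 kcal/mol at B3LYP-D3(BJ)/def2-SVP, 58.8 kcal/mol at B3LYP/def2-SVP and 68.9 kcal/mol at M06-2X/def2-TZVP.

What remains is the energy balance between the two ends of the path, where the neutral reactant is set against the charge-separated product. The geometry's own level yields a reaction energy of 17.9 kcal/mol in electronic energy between the minima at the two ends of the path at B3LYP-D3(BJ)/def2-SVP in the gas phase. With the dispersion term left out, the computed result is a reaction energy of 18.5 kcal/mol in electronic energy between the minima at the two ends of the path at B3LYP/def2-SVP//B3LYP-D3(BJ)/def2-SVP in the gas phase. The third level returns a reaction energy of 23.5 kcal/mol in electronic energy between the minima at the two ends of the path at M06-2X/def2-TZVP//B3LYP-D3(BJ)/def2-SVP in the gas phase.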